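`C[C:7]1=[C:6](c2cccc(Cl)c2)[CH2:1][C:4](=O)[O:3][CH2:8]1`

Notes to self, reading the structure as drawn. C6 carries a chlorophenyl group, with the chlorine meta to the attachment point, and C7 carries a methyl group; the ring's double bond joins these two carbons. C1 is a methylene sitting between C6 and the carbonyl carbon C4. C8 is a second methylene, sitting between C7 and the ring oxygen O3. C4 also holds the carbonyl oxygen outside the ring, which has no label of its own. So C1 and C8 carry only hydrogens, and the two groups sit on the neighbouring carbons C6 and C7.

The reactant is `C[C:7]1=[C:6](c2cccc(Cl)c2)[CH2:1][C:4](=O)[O:3][CH2:8]1`, a cyclic ester. The ring is six-membered, with five carbons and one oxygen. Walking round it gives C7, C6, C1, C4, O3, C8 and back to C7.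

The whole step, with labels, is `C[C:7]1=[C:6](c2cccc(Cl)c2)[CH2:1][C:4](=O)[O:3][CH2:8]1>>C[C:7]([C:6](c1cccc(Cl)c1)=[CH2:1])=[CH2:8].O=[C:4]=[O:3]`. The ring opens at two places: C1-C4 breaks and C8-O3 breaks. The fragment holding C4, O3 and the carbonyl oxygen leaves as carbon dioxide, `O=[C:4]=[O:3]`, and in it O3-C4 rises to a double bond. In the carbon fragment, C1-C6 rises to a double bond and C7-C8 rises to a double bond, while C6-C7 drops to a single bond.

The organic product is `C[C:7]([C:6](c1cccc(Cl)c1)=[CH2:1])=[CH2:8]`, an open diene with the four-carbon chain C1, C6, C7, C8. C1 and C8 are now its two methylene ends. The chlorophenyl group stays on C6 and the methyl group stays on C7, so both groups end up on the inner carbons of the diene, side by side. No hydrogen moves anywhere in the step, and the chlorophenyl ring is the one ring left.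

As drawn, this reaction is a retro-hetero-Diels-Alder loss of carbon dioxide from a 3,6-dihydro-2-pyranone to a diene; a card of that class is counted over 38 such reactions that we have computed ourselves, each with a path that joins its two ends; all of them start from a 3,6-dihydro-2-pyranone with groups at positions 4 and 5, and have an aryl or hetaryl group as their varied group; of this reaction the same holds, and the card was counted without it. A barrier counts from the minimum at the reactant end of the path; all energies are electronic, at ωB97M-V/def2-TZVP//B3LYP-D3(BJ)/def2-SVP in the gas phase. From 43.0 kcal/mol to 48.5 kcal/mol run the middle eight tenths of the card's barriers; their median, 44.5 kcal/mol, is what the card estimates for this reaction. As an estimate for a member left out, the median of the others has a mean absolute error of 1.7 kcal/mol; for 71% of the members it lies within two kcal/mol. Calculated, this reaction's barrier is 44.3 kcal/mol. That lies inside the span of the card's middle eight tenths. The estimate missed by 0.2 kcal/mol, too high; that is smaller than the card's mean error of 1.7 kcal/mol. At the saddle point, C1-C4 measures 1.70 Å to 1.78 Å in eight of ten of the card's reactions; the estimate, their median, is 1.75 Å, the calculated length 1.72 Å, 0.03 Å apart; C8-O3 measures 2.17 Å to 2.25 Å in eight of ten of the card's reactions; the estimate, their median, is 2.22 Å, the calculated length 2.25 Å, 0.03 Å apart. By how far its bonds have changed, this is a central transition state.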